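`O=[C:4]([CH:9]=[N+:2]=[N-:5])[CH2:8]C1OCCO1>>[N:5]#[N:2].O=[C:4]=[CH:9][CH2:8]C1OCCO1`

`O=[C:4]([CH:9]=[N+:2]=[N-:5])[CH2:8]C1CCCC1>>[N:5]#[N:2].O=[C:4]=[CH:9][CH2:8]C1CCCC1`

Taken from left to right as drawn, the one reaction is a Wolff rearrangement and so is the other.

The 1,3-dioxolan-2-yl member and the cyclopentyl member share one reacting core. On the left-hand side of each stands a single molecule, a diazo ketone. Its carbonyl carbon C4 is bonded to C9 on one hand and to the methylene carbon C8 on the other. C9 carries a hydrogen and the diazo unit, with N2 bonded to C9 and N5 at the end. On the right-hand side of each stand two molecules, dinitrogen and a ketene. One new bond appears there: C8-C9 forms. Two bonds are gone: C8-C4 breaks, and C9-N2 breaks. C4-C9 rises to a double bond, the carbon-carbon bond of the ketene. N2-N5 rises to a triple bond, the bond of dinitrogen.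

The one group that is changed sits on C8. In the 1,3-dioxolan-2-yl member it is a five-membered ring with two oxygen atoms; in the cyclopentyl member it is a five-membered ring of carbon atoms. A ring carbon joins it directly to C8 on both sides, and C8 is an atom whose bonds change. On the left-hand side C8 links the group to C4, on the right-hand side to C9.

The four numbers rest on the structures optimised at B3LYP-D3(BJ)/def2-SVP; the four reaction energies are electronic energies, computed for the gas phase; two reaction energies within 1.0 kcal/mol of each other are too close to call; otherwise the more negative one is named as the lower; for both members the reaction energy is taken between the separate, relaxed molecules of the two sides, right-hand side less left-hand side.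

The 1,3-dioxolan-2-yl member has a reaction energy of -26.1 kcal/mol at B3LYP/def2-SVP, the cyclopentyl member one of -24.0 kcal/mol, so that the 1,3-dioxolan-2-yl member lies 2.1 kcal/mol lower.

At B3LYP-D3(BJ)/def2-SVP the 1,3-dioxolan-2-yl member shows a reaction energy of -23.7 kcal/mol, the cyclopentyl member one of -21.2 kcal/mol; the difference comes to 2.5 kcal/mol, and the lower value belongs to the 1,3-dioxolan-2-yl member.

Subtracting the 1,3-dioxolan-2-yl member's reaction energy from the cyclopentyl member's gives the energy of a formal exchange: the cyclopentyl member's reaction forwards, the 1,3-dioxolan-2-yl member's backwards.

On going from B3LYP/def2-SVP to B3LYP-D3(BJ)/def2-SVP the reaction energy of the 1,3-dioxolan-2-yl member shifts by +2.4 kcal/mol, the one of the cyclopentyl member by +2.8 kcal/mol; the difference was +2.1 kcal/mol and becomes +2.5 kcal/mol: a change of 0.4 kcal/mol.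

For 135 pairs from 108 reactions of the class, signs aside, the median is 2.8 kcal/mol for a reaction energy's shift and 0.5 kcal/mol for a difference's change, and 0.9 kcal/mol bounds the change in eight pairs out of ten; of 73 pairs with a lower member at B3LYP/def2-SVP, that member is still the lower at B3LYP-D3(BJ)/def2-SVP in 49, the other one in none, and the call is too close in 24; that count includes this pair.

For one more pair from the class, the difference at B3LYP/def2-SVP is kept as the estimate at B3LYP-D3(BJ)/def2-SVP, with 0.9 kcal/mol either way covering eight cases out of ten; the lower member stays the lower in 49 of 73 pairs that can be ranked; the 0.5 kcal/mol of a difference compares with 2.8 kcal/mol for a reaction energy on its own: at least double; the accuracy of either level is not what these counts test.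

Carried over unchanged, this pair's difference would be off by 0.4 kcal/mol, within the 0.9 kcal/mol allowed; and the 1,3-dioxolan-2-yl member keeps the lower reaction energy from B3LYP/def2-SVP to B3LYP-D3(BJ)/def2-SVP.

How often such an estimate holds was counted on some computed cases of the class; for further cases it may hold less often.

On the same geometries the more reliable ωB97M-V/def2-TZVP gives reaction energies of -35.3 kcal/mol for the 1,3-dioxolan-2-yl member and -32.3 kcal/mol for the cyclopentyl member.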